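The forecaster's first thought on seeing `O=C(c1[nH]c2c(cc(Cl)cc2)c1)Oc1ccc(cc1)/C=C/[C@](C)([CH:1]=[CH2:8])CCC=C(C)C.[C:6](c1ccc(cc1)F)#[N+:7][O-:9]>>c1(ccc(F)cc1)[C:6]1[CH2:8][C@@H:1]([O:9][N:7]=1)[C@@](C)(/C=C/c1ccc(OC(=O)c2[nH]c3ccc(Cl)cc3c2)cc1)CCC=C(C)C` was that both new bonds should form in a single step, though at unequal rates. Read left to right, the step is a cycloaddition of a nitrile oxide to a terminal alkene. The forecaster was given the drawings, the changing bonds, the method and the questions, but no number.

The substrate reacts at its vinyl group, whose carbons are C1 and C8. C8 is the terminal carbon, and C1 is bonded to the quaternary centre. The fluorophenyl nitrile oxide contributes C6, N7 and O9, with the aryl ring on C6. Two bonds form, C8-C6 and C1-O9. The product as drawn holds a five-membered ring bearing the fluorophenyl group. The styryl double bond and the other alkene of the substrate are drawn unchanged in the product.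

The forecaster reasoned that the quaternary centre would insulate the vinyl group from the styryl unit. It concluded that the barrier should resemble that of simple alkenes with aryl nitrile oxides. The forecaster judged the para-fluorophenyl group to have only a small electronic effect on the dipole. It reasoned that the large substrate could bind the polar dipole, and that the transition state would give up some of that binding. The forecaster expected a further small cost at C1 from the neighbouring quaternary carbon. It concluded that these two costs should add to the barrier of a simple alkene.

For the geometry, the forecaster expected both forming bonds to be long at the saddle point, since it judged the step strongly exothermic. It reasoned that C8-C6 would be the shorter of the two, because the dipole carbon and the terminal carbon should overlap well. The forecaster expected C1-O9 to be the longer one, given the substituted internal carbon and the more diffuse approach of the oxygen in a bent geometry.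

Behind both energies and geometries stands OrbMol v2, a neural network potential. The potential mimics ωB97M-V/def2-TZVPD. A small network taught on related steps at the potential's target DFT level corrected geometries and energies alike. Throughout, counting starts at the partners' complex, in gas-phase electronic energy. For this step the calculation gives an activation barrier of 18.1 kcal/mol. The blind guess of 16.0 kcal/mol for the barrier ended up 2.1 kcal/mol too low. The overall step comes with a reaction energy of -45.1 kcal/mol from one end of the path to the other. A single conformer and arrangement of the partners was followed, and a lower one may exist.

Now the structure of the saddle point. Here, GFN2-xTB supplied charges and Wiberg bond orders. The optimised structure has a C8-C1 bond order of 1.69 in the transition state, with a C6-N7 bond order of 2.05 and an N7-O9 bond order of 1.37 beside it. The two forming bonds carry a C8-C6 bond order of 0.27 and a C1-O9 bond order of 0.18.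

For the lengths, the product gives the reference, with a C8-C6 separation of 1.51 Å at the path's product end and C1-O9 at 1.45 Å at the path's end. Against these stands C8-C6 at 2.16 Å at the saddle. The forecast of 2.22 Å for C8-C6 came out 0.06 Å too long. The carbon-oxygen bond comes in with C1-O9 at 2.32 Å at the transition state. The forecast of 2.40 Å for C1-O9 lay 0.08 Å too long.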